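`Cc1ccc([C@@:3]2(C)[CH2:5][CH:7]=[N:2]2)cc1>>Cc1ccc(/[C:3](C)=[N:2]\[CH:7]=[CH2:5])cc1`

`CC[C@:3]1(C)[CH2:5][CH:7]=[N:2]1>>CC/[C:3](C)=[N:2]\[CH:7]=[CH2:5]`

The two reactions drawn here belong to one class: read from left to right, each is a four-electron ring opening of a 1-azetine.

One group separates the two structures: the 4-methylphenyl member has a 4-methylphenyl group on C3, and the ethyl member has an ethyl group in that spot. The rest of the skeleton is common to both. Each reactant is a ring of four atoms, three carbons and one nitrogen, with one double bond in it. Going round the ring, C3 is joined to C5, C5 to C7, C7 to N2, and N2 back to C3. The ring double bond is C7-N2. C3 has no hydrogen on it and holds a methyl group beside the varied group; C5 is a methylene, and C7 carries one hydrogen. In both reactions C5-C3 breaks and the ring opens. In the same step, C5-C7 rises to a double bond, N2-C3 rises to a double bond, and C7-N2 drops to a single bond. The changed group sits directly on C3, one end of the bond that breaks. Each product is an open-chain imine, with a vinyl group made up of C7 and C5 on N2.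

Both media are asked on one set of geometries, optimised in the gas phase; gaps of 1.0 kcal/mol or less are left uncalled; both members' barriers are counted from the reactant at its lowest located minimum; the numbers compared are electronic energies at B3LYP-D3(BJ)/def2-SVP.

In the gas phase the barrier is 32.8 kcal/mol for the 4-methylphenyl member and 34.1 kcal/mol for the ethyl member; the gap is 1.3 kcal/mol, and the lower barrier is the 4-methylphenyl member's.

For the 4-methylphenyl member the barrier in a conductor-like polarizable continuum model of acetonitrile is 32.8 kcal/mol, for the ethyl member it is 34.1 kcal/mol, a gap of 1.3 kcal/mol with the 4-methylphenyl member as the lower.

With the change of medium the 4-methylphenyl member's barrier moves by 0.0 kcal/mol and the ethyl member's by 0.0 kcal/mol: taken as the ethyl member's barrier less the 4-methylphenyl member's, the gap is +1.3 kcal/mol before the change and after, no move to the tenth.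

Taking the counted pairs of the class together, 399 pairs of 336 reactions, the median size of a barrier's move is 0.4 kcal/mol, that of a gap's move 0.4 kcal/mol; 0.9 kcal/mol or less holds for eight of ten gaps; where the gap is called in the gas phase, in 266 pairs, the order holds in the conductor-like model of acetonitrile in 248, turns in none and is too close to call in 18; this pair is among those counted.

As for a further pair of this class, what the gap is in the gas phase serves as the estimate in the conductor-like model of acetonitrile, and 0.9 kcal/mol is what eight of ten keep within; the barriers themselves move no further in this class: 0.4 kcal/mol in the median against 0.4 kcal/mol; the 0.9 kcal/mol comes from the spread of the gaps' moves and holds nothing of the error of the continuum model.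

With 0.0 kcal/mol, the move of this pair's gap lies within the 0.9 kcal/mol that eight of ten keep; the pair's order holds: the 4-methylphenyl member has the lower barrier in the gas phase and in the conductor-like model of acetonitrile.

How often such an estimate holds was counted on some computed cases of the class; for further cases it may hold less often.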